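`Cl/[CH:8]=[CH:6]/[CH:2]=[CH:7]/COC[CH:1]=[CH2:4]`

Read the reactant outward from its reacting atoms. C8, one end of the conjugated diene, bears the chlorine. C7, the other end, bears a methylene group that leads through the ether oxygen and a second methylene group to C1. C1 and C4 are the two carbons of the terminal alkene, and C4 is its methylene end. The step as drawn is `Cl/[CH:8]=[CH:6]/[CH:2]=[CH:7]/COC[CH:1]=[CH2:4]>>Cl[C@H:8]1[CH2:4][C@@H:1]2COC[C@H:7]2[CH:2]=[CH:6]1`. As drawn, from left to right, this step is an intramolecular Diels-Alder reaction. In the drawing C7-C1 and C8-C4 form, C2-C6 rises to a double bond, and C7-C2, C6-C8 and C1-C4 each drop to a single bond. The product carries a five-membered ring holding the oxygen, fused to a six-membered carbon ring that bears the chlorine.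

The forecaster reasoned that the alkene carries no activating group to lower the barrier. It reasoned that the tether would bring an entropic advantage. The forecaster thought that the chlorine on C8 would perturb the diene only weakly. The forecaster expected the short tether to push the barrier above that of an untethered diene and alkene pair. The forecaster argued that turning two pi bonds into two sigma bonds should be strongly downhill. It expected the fused bicycle and the lost diene conjugation to offset part of that gain.

Several numbers can be quoted for one saddle point. The transition state in the calculation has a trans ring fusion. Unless something else is named, an energy here is an electronic energy at ωB97M-V/def2-TZVP on geometries from B3LYP-D3(BJ)/def2-SVP in the gas phase and a barrier is counted from the reactant at its lowest located minimum. On that footing the calculation arrives at a 26.7 kcal/mol barrier in electronic energy above the reactant at its lowest located minimum at ωB97M-V/def2-TZVP//B3LYP-D3(BJ)/def2-SVP in the gas phase. The blind forecast of 28.0 kcal/mol for the barrier in electronic energy above the reactant at its lowest located minimum at ωB97M-V/def2-TZVP//B3LYP-D3(BJ)/def2-SVP in the gas phase was 1.3 kcal/mol too high, which counts as a hit.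

Zero-point energy comes first, with a 27.6 kcal/mol barrier in electronic energy with zero-point energy above the reactant at its lowest located minimum at ωB97M-V/def2-TZVP//B3LYP-D3(BJ)/def2-SVP in the gas phase. Enthalpy comes next, with a 26.2 kcal/mol barrier in enthalpy above the reactant at its lowest located minimum at ωB97M-V/def2-TZVP//B3LYP-D3(BJ)/def2-SVP in the gas phase. The step to free energy brings a 30.6 kcal/mol barrier in free energy (harmonic, 1 atm) above the reactant at its lowest located minimum at ωB97M-V/def2-TZVP//B3LYP-D3(BJ)/def2-SVP in the gas phase. Going from electronic energy to free energy (harmonic, 1 atm) at B3LYP-D3(BJ)/def2-SVP in the gas phase raises the barrier, counted from the reactant at its lowest located minimum, by 3.9 kcal/mol. Treating the low modes after Grimme brings a 29.6 kcal/mol barrier in free energy (low modes after Grimme, 1 atm) above the reactant at its lowest located minimum at ωB97M-V/def2-TZVP//B3LYP-D3(BJ)/def2-SVP in the gas phase. The standard state of a free energy is the reference concentration or pressure at which each species is counted, and for a dissolved species that reference is a fixed molarity. With a molar standard state the harmonic treatment gives a 30.6 kcal/mol barrier in free energy (harmonic, 1 M) above the reactant at its lowest located minimum at ωB97M-V/def2-TZVP//B3LYP-D3(BJ)/def2-SVP in the gas phase, and the low-mode treatment gives a 29.6 kcal/mol barrier in free energy (low modes after Grimme, 1 M) above the reactant at its lowest located minimum at ωB97M-V/def2-TZVP//B3LYP-D3(BJ)/def2-SVP in the gas phase.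

The zero of the count is a separate matter. The minimum at the reactant end of the path is a starting point of its own, and from it the calculation has a 21.8 kcal/mol barrier in electronic energy above the minimum at the reactant end of the path at ωB97M-V/def2-TZVP//B3LYP-D3(BJ)/def2-SVP in the gas phase.

Then comes the end of the step. The path shows a reaction energy that comes to -42.5 kcal/mol in electronic energy between the minima at the two ends of the path at ωB97M-V/def2-TZVP//B3LYP-D3(BJ)/def2-SVP in the gas phase. The same path has a reaction energy that comes to -39.3 kcal/mol in electronic energy between the minima at the two ends of the path at B3LYP-D3(BJ)/def2-SVP in the gas phase. The step has a reaction energy that comes to -37.5 kcal/mol in electronic energy between the reactant and the product, each at its lowest located minimum at ωB97M-V/def2-TZVP//B3LYP-D3(BJ)/def2-SVP in the gas phase. The blind forecast of -34.0 kcal/mol for the reaction energy in electronic energy between the reactant and the product, each at its lowest located minimum at ωB97M-V/def2-TZVP//B3LYP-D3(BJ)/def2-SVP in the gas phase was 3.5 kcal/mol too high.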